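The groups at the reacting atoms can be read straight off the drawing: `Clc1cc[n:1]cc1.CC(C)[C:4](=[O:2])[O:3][OH:6]>>Clc1cc[n+:1]([O-:6])cc1.CC(C)[C:4]([OH:2])=[O:3]`. As drawn, from left to right, this step is an oxidation of a pyridine at nitrogen to its N-oxide by a peracid.

On the left stands `Clc1cc[n:1]cc1`, a six-membered ring with one nitrogen, N1, and a chlorine on the ring carbon across from it. N1 carries no hydrogen and no formal charge. Beside it stands `CC(C)[C:4](=[O:2])[O:3][OH:6]`, the peracid, with an isopropyl group on its carbonyl carbon C4. In this molecule O2 is the doubly bonded oxygen on C4, and O3 is the singly bonded one. O3 is tied to a second oxygen, O6, through the peroxide link, and O6 is the end of the chain, capped by the hydrogen H6.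

On the right stands `[O-:6][n+:1]1ccc(Cl)cc1`, the N-oxide, next to `CC(C)[C:4](=[O:3])[OH:2]`, a carboxylic acid. N1-O6 is a new bond, and the drawing gives N1 a formal plus charge and O6 a formal minus charge. O6 has lost both of its old partners: O6-O3 breaks and O6-H6 breaks. The former H6 now sits on O2, where H6-O2 is a new bond. At the acid's carbon, C4-O2 drops to a single bond and O3-C4 rises to a double bond. O2 is now the hydroxyl oxygen of the acid, and O3 is its carbonyl oxygen.

A single level serves throughout, B3LYP-D3(BJ)/def2-SVP in the gas phase, for geometries and harmonic frequencies too; both reaction energies are differences between the separate, relaxed molecules of the two sides, product side less reactant side; throughout this class two molecules become two others; the free energies refer to 298.15 K and to ideal gases at 1 atm each; by the entropy term is meant minus the temperature times the step's change of entropy: plus where entropy falls, minus where it rises. This step's reaction energy: -24.2 kcal/mol in electronic energy, -23.0 kcal/mol in free energy; the correction is +1.2 kcal/mol. As many molecules come out as went in, so free motion is neither won nor lost to speak of: the entropy term alone comes to +0.8 kcal/mol; the rest of the correction, +0.4 kcal/mol, is zero-point energy and thermal enthalpy. Whatever the class, over 2,488 computed steps in which two molecules become two others, the largest with 24 non-hydrogen atoms, the median of the corrections is +1.9 kcal/mol and four in five fall between -0.1 kcal/mol and +3.9 kcal/mol; for a similar step of a class not counted here the rule by the count of molecules lets the electronic reaction energy stand as the estimate; margin 3.9 kcal/mol. A step run backwards has the opposite correction, though, so that estimate holds only for steps like those counted. Taken by itself, this class has 58 counted steps with a median correction of +1.0 kcal/mol, and +0.8 kcal/mol to +1.7 kcal/mol holds four in five; the step told here stands inside that range. Knowing the class sharpens the estimate: add 1.0 kcal/mol to the electronic reaction energy of a further step to reach the one in free energy, margin 0.7 kcal/mol, and at least four in five of the counted corrections lie that near the median; both margins are on the correction between the two kinds of energy, neither on the level's own error; the class's margin, 0.7 kcal/mol, is more than half of its median correction's 1.0 kcal/mol: the class's rule tells the sign of the correction rather than its size. Worked on this step, the rule by the count of molecules keeps -24.2 kcal/mol; the calculation has -23.0 kcal/mol; the two lie 1.2 kcal/mol apart, inside the count's margin of 3.9 kcal/mol. The class's rule yields -24.2 kcal/mol plus 1.0 kcal/mol, that is -23.2 kcal/mol, and leaves 0.2 kcal/mol to the computed -23.0 kcal/mol: inside the class's margin of 0.7 kcal/mol; of the two the class's rule lands nearer.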